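`CO[C:10]1=[CH:1]CCCC1=O.FC(F)(F)[C:9](=[O:7])[O:2][OH:6]>>CO[C@@:10]12C(=O)CCC[C@@H:1]1[O:6]2.FC(F)(F)[C:9]([OH:7])=[O:2]`

`C[C:10]1=[CH:1]CCCC1=O.FC(F)(F)[C:9](=[O:7])[O:2][OH:6]>>C[C@@:10]12C(=O)CCC[C@@H:1]1[O:6]2.FC(F)(F)[C:9]([OH:7])=[O:2]`

Taken from left to right as drawn, each of the two reactions is an epoxidation of an alkene by a peracid (the Prilezhaev reaction).

The methoxy member and the methyl member have the same peracid on the left-hand side, the same acid on the right-hand side, and the same bonds made and broken. On the left-hand side of each, the peracid stands beside a six-membered cyclic ketone with a C10-C1 double bond in the ring, C10 being the ring atom joined to the carbonyl carbon. In the peracid, C9 carries O7 as its carbonyl oxygen and O2 as the link to O6, and O6 carries H6. On the right-hand side of each, trifluoroacetic acid stands beside an epoxide fused to the six-membered ring of the ketone.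

The right-hand side has three bonds that the left-hand side has not: C10-O6 and C1-O6, which close the epoxide, and H6-O7, the new bond of the acid. Gone are O6-H6 and O6-O2. C10-C1 drops to a single bond, C9-O7 drops to a single bond, and O2-C9 rises to a double bond.

The one group that is changed stands on C10: a methoxy group in the methoxy member, joined through its oxygen, and a methyl group in the methyl member, joined through its carbon. C10 is one of the atoms whose bonds change, and the group sits on it on both sides, on an alkene carbon on the left and on an epoxide carbon on the right. C1 stands next to C10 on both sides, and O6 on the right-hand side, which places the group two bonds from each.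

Lower means more negative or less positive, and a lower member is named only where the two differ by more than 1.0 kcal/mol; neither the kind of energy nor the medium changes: each number is an electronic reaction energy in the gas phase; at neither level is a structure relaxed again: reactants and products stand as optimised at B3LYP-D3(BJ)/def2-SVP; one definition serves both members: right-hand side less left-hand side, taken between the separate, relaxed molecules of the two sides.

The methoxy member's reaction energy at B3LYP/def2-SVP amounts to -51.9 kcal/mol, the methyl member's to -49.4 kcal/mol; the methoxy member's reaction energy is the lower of the two, by 2.5 kcal/mol.

Taken at B3LYP-D3(BJ)/def2-SVP, the reaction energy is -52.1 kcal/mol in the methoxy member's case and -49.6 kcal/mol in the methyl member's; the two differ by 2.5 kcal/mol, with the methoxy member the lower.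

The difference, the methyl member's reaction energy less the methoxy member's, is itself a reaction energy: that of a formal exchange, the methyl member's reaction run forwards and the methoxy member's run backwards.

The step from B3LYP/def2-SVP to B3LYP-D3(BJ)/def2-SVP changes the reaction energy of the methoxy member by -0.2 kcal/mol and that of the methyl member by -0.2 kcal/mol: the difference stays at +2.5 kcal/mol, the same to the tenth.

For 756 counted pairs from 492 reactions of the class, one reaction energy shifts by 0.1 kcal/mol and a pair's difference by 0.1 kcal/mol (median sizes); in eight pairs out of ten the difference changes by 0.2 kcal/mol at most; 426 pairs can be ranked at B3LYP/def2-SVP, and at B3LYP-D3(BJ)/def2-SVP the ranking is unchanged in 410, reversed in none and lost, as too close, in 16; this pair was itself counted for the class.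

For a pair of the class that was not counted, carry the difference at B3LYP/def2-SVP over unchanged; eight times out of ten the difference at B3LYP-D3(BJ)/def2-SVP lies within 0.2 kcal/mol of that; the lower member stays the lower in 410 of 426 pairs that can be ranked; in this class one reaction energy alone shifts no more than a difference changes: 0.1 kcal/mol against 0.1 kcal/mol in the median; the counts compare one setting with the other and give no verdict on either level.

The rule holds exactly here: the difference is the same to the tenth at both settings; at B3LYP/def2-SVP as at B3LYP-D3(BJ)/def2-SVP, the lower reaction energy belongs to the methoxy member.

How often such an estimate holds was counted on some computed cases of the class; for further cases it may hold less often.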